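What sits on the reacting atoms in `C/[N:7]=[N+:6](\C)[N-:8]C(=O)C(F)F.FC(F)[C:3]#[CH:9]>>C[N:7]1[N:6](C)[N:8](C(=O)C(F)F)[CH:9]=[C:3]1C(F)F`? In the chain of three nitrogens, N7 and N6 each carry a methyl group, and N8 carries an acyl group that ends in a difluoromethyl group. N6 bears the formal positive charge and N8 the formal negative one. On the alkyne, C3 bears a difluoromethyl group and C9 bears a hydrogen.

Which bonds change? N7-C3 and N8-C9 form, and a ring of five atoms closes. N7-N6 drops to a single bond, and C3-C9, a triple bond as drawn, remains in the ring as a double bond.

The step drawn here, read from left to right, is a 1,3-dipolar cycloaddition of an azimine to an alkyne.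

What might one foresee from these structures alone? The forecaster reasoned that the difluoromethyl group would lower the empty orbital of the alkyne and speed the reaction. It thought that the acyl group on N8 would temper the dipole only moderately. The forecaster judged azimines to be intrinsically reactive, with a weak and polarized nitrogen chain.

For the energy of the step, the forecaster reasoned that trading the weak alkyne pi bond and the delocalized dipole for two new carbon-nitrogen bonds would release much energy. It expected the two weak nitrogen-nitrogen single bonds of the product to hold that release back, and that the high energy of the starting azimine would compensate.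

How high is the climb? For all that comes now, the level is ωB97M-V/def2-TZVP//B3LYP-D3(BJ)/def2-SVP in the gas phase and the energies are given in electronic energy, unless something else is named; a barrier is counted from the separated molecules. The calculation gives an 8.6 kcal/mol barrier in electronic energy above the separated molecules at ωB97M-V/def2-TZVP//B3LYP-D3(BJ)/def2-SVP in the gas phase. Concerning that height, the blind forecast of 13.0 kcal/mol for the barrier in electronic energy above the separated molecules at ωB97M-V/def2-TZVP//B3LYP-D3(BJ)/def2-SVP in the gas phase lies 4.4 kcal/mol over the calculated value.

What does the kind of energy do to this figure? Zero-point energy comes first, with a 9.5 kcal/mol barrier in electronic energy with zero-point energy above the separated molecules at ωB97M-V/def2-TZVP//B3LYP-D3(BJ)/def2-SVP in the gas phase. The enthalpy of activation is the heat content of the saddle point minus that of the starting molecules, with the vibrational energy of both included. Here the step has a 9.1 kcal/mol barrier in enthalpy above the separated molecules at ωB97M-V/def2-TZVP//B3LYP-D3(BJ)/def2-SVP in the gas phase. In free energy, the harmonic treatment yields a 22.9 kcal/mol barrier in free energy (harmonic, 1 atm) above the separated molecules at ωB97M-V/def2-TZVP//B3LYP-D3(BJ)/def2-SVP in the gas phase. Handling the low modes after Grimme yields a 23.5 kcal/mol barrier in free energy (low modes after Grimme, 1 atm) above the separated molecules at ωB97M-V/def2-TZVP//B3LYP-D3(BJ)/def2-SVP in the gas phase. A change of standard state then leaves a 21.6 kcal/mol barrier in free energy (low modes after Grimme, 1 M) above the separated molecules at ωB97M-V/def2-TZVP//B3LYP-D3(BJ)/def2-SVP in the gas phase. The harmonic counterpart of that figure is a 21.1 kcal/mol barrier in free energy (harmonic, 1 M) above the separated molecules at ωB97M-V/def2-TZVP//B3LYP-D3(BJ)/def2-SVP in the gas phase.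

From where is the climb counted? The two partners first meet in a complex, and that minimum at the reactant end of the path is a starting point of its own. From there the calculation arrives at a 16.1 kcal/mol barrier in electronic energy above the complex of the two partners at ωB97M-V/def2-TZVP//B3LYP-D3(BJ)/def2-SVP in the gas phase. With the low modes after Grimme, the same start gives a 17.3 kcal/mol barrier in free energy (low modes after Grimme, 1 atm) above the complex of the two partners at ωB97M-V/def2-TZVP//B3LYP-D3(BJ)/def2-SVP in the gas phase.

Where does the step lead? The path has a -52.1 kcal/mol reaction energy in electronic energy between the minima at the two ends of the path at ωB97M-V/def2-TZVP//B3LYP-D3(BJ)/def2-SVP in the gas phase. The geometry method shows a -51.9 kcal/mol reaction energy in electronic energy between the minima at the two ends of the path at B3LYP-D3(BJ)/def2-SVP in the gas phase. The reaction has a -65.7 kcal/mol reaction energy in electronic energy between the separate, relaxed molecules of the two sides at ωB97M-V/def2-TZVP//B3LYP-D3(BJ)/def2-SVP in the gas phase. The blind forecast of -48.0 kcal/mol for the reaction energy in electronic energy between the separate, relaxed molecules of the two sides at ωB97M-V/def2-TZVP//B3LYP-D3(BJ)/def2-SVP in the gas phase lies 17.7 kcal/mol over the calculated value.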